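The forecaster could see the structures at both ends of the step, the bonds that change, the level and the medium. It could see no number of the calculation. The step as drawn is `O=[N+]([O-])c1cccc([C:3]2=[CH:6][CH:7]=[CH:9][CH2:8][S:5]2)c1>>O=[N+]([O-])c1cccc([C:3](/[CH:6]=[CH:7]\[CH:9]=[CH2:8])=[S:5])c1`.

What does the drawing hold? On the left stands a six-membered ring of S5, C3, C6, C7, C9 and C8. C3 is joined to C6 by a double bond, C7 is joined to C9 by another, and C8 is the saturated ring carbon. C3 also carries a benzene ring with a nitro group. On the right the ring is open: S5-C8 breaks, S5-C3 rises to a double bond, and the chain ends in a methylene group at C8. C7-C6 and C8-C9 rise to double bonds, while C9-C7 and C6-C3 drop to single bonds.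

The step drawn here, read from left to right, is a six-electron ring opening of a 2H-thiopyran, in which the bond from sulfur to the saturated ring carbon breaks, to an open-chain thiocarbonyl compound with a cis middle double bond.

What should such a step cost, and what should its transition state look like? The forecaster reasoned that a large, polarizable sulfur would let the bond to C8 stretch with ease. It expected the barrier of an ordinary concerted electrocyclic opening of a heterocycle, lowered somewhat by the soft sulfur. The forecaster judged that the carbon-sulfur double bond of the product would be a weak pi bond. The open chain should therefore lie uphill of the ring. The forecaster concluded that an uphill step would have a late transition state. The forecaster guessed the S5-C8 distance at the transition state by stretching a normal sulfur-carbon single bond. It assumed that the bond would already be long there.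

How many stages does the path have? The path has a single stage.

How long is the breaking bond at the saddle point? The optimised structures have an S5-C8 distance of 1.83 Å at the reactant end of the path and an S5-C8 distance of 2.61 Å at the transition state. The forecast of 2.35 Å for S5-C8 came out 0.26 Å too short.

How has the electron distribution moved by then? For this question, charges are IAO charges and bond orders are Wiberg bond orders in the IAO basis, at B3LYP-D3(BJ)/def2-SVP. Sulfur carries 0.16 e on S5 at the reactant end of the path and then -0.06 e on S5 at the transition state. The methylene carbon carries -0.32 e on C8 at the reactant end of the path and then -0.20 e on C8 at the transition state.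

Where do the other ring bonds stand at the saddle point? The three bonds drawn double in the open chain show a bond order of 1.50 for S5-C3, a bond order of 1.57 for C8-C9 and a bond order of 1.49 for C7-C6. The two bonds drawn single there show a bond order of 1.32 for C9-C7 and a bond order of 1.30 for C6-C3. The bond that breaks stands at a bond order of 0.30 for S5-C8. S5-C8 has made 75% of its change in bond order. On the position of the saddle point along the path, the blind forecast that the transition state would be late holds: the transition state is late.

That leaves the energies. For these, unless something else is named, barriers are counted from the minimum at the reactant end of the path and given in enthalpy, in the gas phase, at ωB97M-V/def2-TZVP//B3LYP-D3(BJ)/def2-SVP.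

What separates the two ends of the path? The calculation gives a reaction energy that comes to 26.0 kcal/mol between the minima at the two ends of the path, in enthalpy at ωB97M-V/def2-TZVP//B3LYP-D3(BJ)/def2-SVP in the gas phase.

What does a surrounding medium do to the barrier? At B3LYP-D3(BJ)/def2-SVP, in electronic energy, a conductor-like polarizable continuum model of acetonitrile in place of the gas phase moves the barrier, counted from the reactant at its lowest located minimum, by 0.2 kcal/mol: the two values count as about the same. For the second medium, at B3LYP-D3(BJ)/def2-SVP, in electronic energy, a conductor-like polarizable continuum model of toluene in place of the gas phase moves the barrier, counted from the reactant at its lowest located minimum, by 0.1 kcal/mol: the two values count as about the same.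

How high is the barrier itself, from one functional to the next? Keeping the structures of the saddle point and of the minima on both sides as B3LYP-D3(BJ)/def2-SVP gave them, the barrier in enthalpy above the minimum at the reactant end of the path in the gas phase is 25.3 kcal/mol at B3LYP-D3(BJ)/def2-SVP, 31.7 kcal/mol at M06-2X/def2-TZVP, 30.2 kcal/mol at ωB97X-D/6-311+G(d,p), 31.9 kcal/mol at ωB97X-D/def2-TZVP and 32.4 kcal/mol at ωB97M-V/def2-TZVP. The blind forecast of 28.0 kcal/mol for the barrier in enthalpy above the minimum at the reactant end of the path at ωB97M-V/def2-TZVP//B3LYP-D3(BJ)/def2-SVP in the gas phase came out 4.4 kcal/mol too low.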